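`C[C:9](=[CH2:2])[CH2:8][O:6][S@:1](=O)c1ccccc1`

Five atoms, S1, O6, C8, C9 and C2, make up the ring in which the bonds change in `C[C:9](=[CH2:2])[CH2:8][O:6][S@:1](=O)c1ccccc1>>C[C:9]([CH2:2][S:1](=O)(c1ccccc1)=[O:6])=[CH2:8]`. As drawn, from left to right, this step is a [2,3] rearrangement of an allyl sulfinate to an allyl sulfone. In the drawn reactant, S1 carries the phenyl ring and a doubly bonded oxygen, and it is tied through O6 to the methylene carbon C8. C9 bears a methyl group and stands between C8 and the terminal methylene carbon C2. One bond forms, C2-S1, and one breaks, C8-O6. The drawing asks for three further changes: C9-C8 rises to a double bond, C2-C9 drops to a single bond, and O6-S1 rises to a double bond. In the product, S1 therefore holds two doubly bonded oxygens, the phenyl ring and C2, and C8 has become a terminal methylene carbon. Throughout, the bond orders are of Wiberg's kind, in the IAO basis and the charges are IAO charges, at B3LYP-D3(BJ)/def2-SVP.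

Does an intermediate lie between the two ends, or does a single saddle point connect them? Which goes first, the loss of the carbon-oxygen bond or the making of the carbon-sulfur bond? Along the path the bonds change in one stage. Along the path C8-O6 changes before C2-S1.

How long are the two bonds at the saddle point, which has a single imaginary frequency of 330i cm-1? The structure shows C2-S1 at 2.53 Å and C8-O6 at 2.07 Å at the transition state. The breaking bond starts from a C8-O6 distance of 1.43 Å at the reactant end of the path, and the new bond ends at a C2-S1 distance of 1.84 Å at the product end of the path. How far has each of them come? C8-O6 has covered 62% of the way to its product bond order at the transition state, while C2-S1 has covered 30% of the way to its product bond order. The saddle point is central, and the two forming and breaking bonds have made 46% of their change in bond order on average at the transition state. In the motion across the saddle point, C8-O6 makes up 83% of the stretching of the two forming and breaking bonds in the imaginary mode.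

What has happened meanwhile in the carbon chain between the two ends? The transition structure has a bond order of 1.40 for C9-C8 at the transition state and a bond order of 1.48 for C2-C9. Which way does charge shift between O6 and S1 as the carbon-oxygen bond stretches? O6 goes from a charge of -0.57 e on O6 at the reactant end of the path to a charge of -0.75 e on O6 at the transition state. S1 goes from a charge of 1.23 e on S1 at the reactant end of the path to a charge of 1.44 e on S1 at the transition state.

How high is the climb to this structure? In what comes next, energies are given in free energy (low modes after Grimme, 1 atm) at ωB97M-V/def2-TZVP//B3LYP-D3(BJ)/def2-SVP in the gas phase and a barrier is counted from the minimum at the reactant end of the path, unless something else is named. The calculation gives a 36.0 kcal/mol barrier at ωB97M-V/def2-TZVP//B3LYP-D3(BJ)/def2-SVP in the gas phase, in free energy (low modes after Grimme, 1 atm), above the minimum at the reactant end of the path. Where does the step end? The product `C=C(C)CS(=O)(=O)c1ccccc1` is reached with a reaction energy of -11.1 kcal/mol at ωB97M-V/def2-TZVP//B3LYP-D3(BJ)/def2-SVP in the gas phase, in free energy (low modes after Grimme, 1 atm), between the minima at the two ends of the path.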